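Student: If someone sees only the drawn structures of this amine shift, how near can they come to the barrier and to the geometry of the saddle point?

Let us begin with what the forecaster could see, and what not. It had the reactant `C[C:7](C)=[CH:2][CH:9](O)[NH:4]C` and the product `C[C:7](C)(/[CH:2]=[CH:9]/O)[NH:4]C`, the list of bonds that change, and the level and medium of the calculation. It had no energy, no length and no bond order from the calculation itself.

The drawings say this much to anyone. N4 carries a methyl group and sits on C9, the carbon that also bears the hydroxyl group. C9 is joined to C2, and C2 is doubly bonded to C7, which holds two methyl groups. In the step, C7-N4 forms and N4-C9 breaks. In the same step C7-C2 drops to a single bond and C9-C2 rises to a double bond. The reacting atoms N4, C9, C2 and C7 make a ring of four atoms at the transition state.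

Now the reasoning from the structures alone. The forecaster reasoned that a nitrogen passing over the middle carbon in a four-membered arrangement would have no easy route. It thought that the oxygen on the carbon being left would weaken the breaking bond somewhat, and that the hydroxyl and methyl groups would help an allylic fragment carry some positive charge. The forecaster argued that with no solvent around to support such a separation of charge the climb should still cost a good deal. For the geometry, both partial bonds to nitrogen were expected to be stretched beyond an ordinary single bond. The forecaster assumed that making a bond at the carbon with two methyl groups would leave the forming bond the longer of the pair. The forecaster judged the two ends of the path to be close in stability, so it expected a saddle point in the middle of the path.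

Turn now to the optimised saddle point, geometry before energy. The new bond comes out with a C7-N4 distance of 1.78 Å at the transition state, set against a C7-N4 distance of 1.47 Å at the product end of the path. For that contact, the blind forecast of 2.20 Å for C7-N4 at the transition state was 0.42 Å too long. The old bond starts from an N4-C9 distance of 1.45 Å at the reactant end of the path and stands at an N4-C9 distance of 1.65 Å at the transition state. The forecast of 2.05 Å for N4-C9 was 0.40 Å too long.

Lengths tell only part of how far a bond has come, and bond orders tell the rest. A word on terms: by bond order is meant the Wiberg bond order in the IAO basis, by charge the IAO charge, at B3LYP-D3(BJ)/def2-SVP. The calculation finds that C7-N4 has covered 64% of the way to its product bond order at the transition state, while N4-C9 has covered 27% of the way to its product bond order. The motion across the top is a single imaginary frequency of 465i cm-1, and within it C7-N4 makes up 87% of the stretching of the two forming and breaking bonds in the imaginary mode. The two carbon-carbon bonds of the ring appear as C7-C2 with a bond order of 1.18 at the transition state and C9-C2 with a bond order of 1.10. Put onto one scale, on average the two forming and breaking bonds stand at 45% of their change in bond order. On where the saddle point lies along the path, the blind forecast that the transition state would be central holds: this is a central transition state.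

That leaves the height, and the energies need a convention: the level is ωB97M-V/def2-TZVP//B3LYP-D3(BJ)/def2-SVP in the gas phase and the energies are given in electronic energy, unless something else is named; a barrier is counted from the minimum at the reactant end of the path. The two ends of the path are separated by a reaction energy of 2.0 kcal/mol in electronic energy between the minima at the two ends of the path at ωB97M-V/def2-TZVP//B3LYP-D3(BJ)/def2-SVP in the gas phase. Two other functionals were tried on the same structures. One yields a 66.2 kcal/mol barrier in electronic energy above the minimum at the reactant end of the path at B3LYP-D3(BJ)/def2-SVP in the gas phase. The other yields a 66.2 kcal/mol barrier in electronic energy above the minimum at the reactant end of the path at M06-2X/def2-TZVP//B3LYP-D3(BJ)/def2-SVP in the gas phase. The value to hold the estimate against is a 64.7 kcal/mol barrier in electronic energy above the minimum at the reactant end of the path at ωB97M-V/def2-TZVP//B3LYP-D3(BJ)/def2-SVP in the gas phase. Concerning this height, the blind forecast of 42.0 kcal/mol for the barrier in electronic energy above the minimum at the reactant end of the path at ωB97M-V/def2-TZVP//B3LYP-D3(BJ)/def2-SVP in the gas phase was 22.7 kcal/mol too low.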